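How high is the barrier of this step, and how much does that number differ from one level of theory to another?

Good question, and it pays to begin with the groups on the reacting atoms, in the step as drawn: `[CH:3]#[N+:8][CH2-:1].COc1ccc(C[C:7]#[CH:2])cc1>>COc1ccc(C[C:7]2=[CH:2][CH2:1][N:8]=[CH:3]2)cc1`. In the nitrile ylide, C3 carries one hydrogen and is joined to N8, which bears the positive formal charge. On the other side of N8 stands C1, a methylene end with the negative formal charge. In the alkyne, C2 carries one hydrogen. C7 carries a methylene group that links it to a benzene ring, and that ring has a methoxy group para to the link.

Now read across the arrow. Two bonds form: C3-C7 at the alkyne carbon with the methylene link, and C1-C2 at the alkyne carbon with the hydrogen. C7-C2 and C3-N8, drawn triple on the left, are drawn double in the product. The ring of the product has five atoms: C7, C2, C1, N8 and C3.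

The step drawn here, read from left to right, is a 1,3-dipolar cycloaddition of a nitrile ylide to an alkyne.

The saddle point and the minima on both sides were optimised at B3LYP-D3(BJ)/def2-SVP, and every other level here is a single point on those geometries. What is the barrier at the geometry's own level? What do the other levels give for this same saddle point? And what do the reaction energies come to?

What follows is electronic energy at B3LYP-D3(BJ)/def2-SVP in the gas phase wherever nothing else is named, with each barrier counted from the separated molecules. For this step the calculation finds a 6.1 kcal/mol barrier in electronic energy above the separated molecules at B3LYP-D3(BJ)/def2-SVP in the gas phase.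

The first single point brings a 12.3 kcal/mol barrier in electronic energy above the separated molecules at B3LYP/def2-SVP//B3LYP-D3(BJ)/def2-SVP in the gas phase. The next two levels share a functional and use two basis sets. One of them has a 6.5 kcal/mol barrier in electronic energy above the separated molecules at M06-2X/6-31G(d)//B3LYP-D3(BJ)/def2-SVP in the gas phase. The other has a 7.5 kcal/mol barrier in electronic energy above the separated molecules at M06-2X/6-311+G(d,p)//B3LYP-D3(BJ)/def2-SVP in the gas phase. The closing level of the set arrives at an 8.4 kcal/mol barrier in electronic energy above the separated molecules at ωB97M-V/def2-TZVP//B3LYP-D3(BJ)/def2-SVP in the gas phase.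

Next come the two ends of the path, the reactants and the ring product. At the geometry's own level the step has a reaction energy of -92.8 kcal/mol in electronic energy between the separate, relaxed molecules of the two sides at B3LYP-D3(BJ)/def2-SVP in the gas phase. In the order used for the barriers, the next entry is a reaction energy of -87.0 kcal/mol in electronic energy between the separate, relaxed molecules of the two sides at B3LYP/def2-SVP//B3LYP-D3(BJ)/def2-SVP in the gas phase. The pair with the shared functional comes to a reaction energy of -99.2 kcal/mol in electronic energy between the separate, relaxed molecules of the two sides at M06-2X/6-31G(d)//B3LYP-D3(BJ)/def2-SVP in the gas phase and a reaction energy of -93.0 kcal/mol in electronic energy between the separate, relaxed molecules of the two sides at M06-2X/6-311+G(d,p)//B3LYP-D3(BJ)/def2-SVP in the gas phase. The closing level has a reaction energy of -95.4 kcal/mol in electronic energy between the separate, relaxed molecules of the two sides at ωB97M-V/def2-TZVP//B3LYP-D3(BJ)/def2-SVP in the gas phase.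

That leaves your second question: how far does each level stand from the geometry's own for the barrier? Take them in the same order once more. Set against B3LYP-D3(BJ)/def2-SVP, B3LYP/def2-SVP//B3LYP-D3(BJ)/def2-SVP raises the barrier, counted from the separated molecules, by 6.2 kcal/mol, both in electronic energy in the gas phase. On to the shared functional with its two basis sets. Set against B3LYP-D3(BJ)/def2-SVP, M06-2X/6-31G(d)//B3LYP-D3(BJ)/def2-SVP moves the barrier, counted from the separated molecules, by 0.4 kcal/mol, which counts as about the same, both in electronic energy in the gas phase. Set against B3LYP-D3(BJ)/def2-SVP, M06-2X/6-311+G(d,p)//B3LYP-D3(BJ)/def2-SVP raises the barrier, counted from the separated molecules, by 1.4 kcal/mol, both in electronic energy in the gas phase. And for the closing level, set against B3LYP-D3(BJ)/def2-SVP, ωB97M-V/def2-TZVP//B3LYP-D3(BJ)/def2-SVP raises the barrier, counted from the separated molecules, by 2.3 kcal/mol, both in electronic energy in the gas phase.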